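`c1cc([C@H:4]2[CH:6]=[CH:7][CH2:8][N:1]=[N:2]2)co1>>c1cc(/[CH:4]=[CH:6]/[CH:7]=[CH2:8])co1.[N:2]#[N:1]`

`c1cc([C@@H:4]2[CH:6]=[CH:7][CH2:8][N:1]=[N:2]2)ccn1>>c1cc(/[CH:4]=[CH:6]/[CH:7]=[CH2:8])ccn1.[N:2]#[N:1]`

Each of the two reactions drawn here, read from left to right, is a retro-Diels-Alder loss of dinitrogen from a 3,6-dihydropyridazine to a diene.

The 3-furyl member and the 4-pyridyl member start from the same six-membered ring, with two adjacent nitrogen atoms and four carbon atoms. In both, the ring runs N1, N2, C4, C6, C7, C8 and back to N1, with a double bond at N1-N2 and another at C6-C7. Two bonds break, C4-N2 and C8-N1, and no bond forms between atoms that were apart. In the same step, C4-C6 rises to a double bond, C7-C8 rises to a double bond, C6-C7 drops to a single bond and N1-N2 rises to a triple bond. The products of each member are dinitrogen, made up of N1 and N2, and an open-chain diene with the carbon chain C4, C6, C7, C8, in which C8 is a terminal methylene. One group differs between the two members, and it stands on C4, an atom that loses a bond to nitrogen in the reaction and stays bonded to that group in the diene. The 3-furyl group is a five-membered ring with one oxygen atom. The 4-pyridyl group is a six-membered ring with one nitrogen atom.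

Either member's barrier starts from the reactant at its lowest located minimum; all barriers here are electronic energies in the gas phase; at 1.0 kcal/mol or less a gap counts as too close to call; the energies at both levels rest on the geometries optimised at B3LYP-D3(BJ)/def2-SVP.

The 3-furyl member comes to a barrier of 4.5 kcal/mol at B3LYP/def2-SVP, the 4-pyridyl member to one of 5.7 kcal/mol: the 3-furyl member has the lower one, by 1.2 kcal/mol.

At B3LYP-D3(BJ)/def2-SVP one finds a barrier of 5.8 kcal/mol for the 3-furyl member and of 5.9 kcal/mol for the 4-pyridyl member: 0.1 kcal/mol apart, and so too close to call.

The barriers move by +1.3 kcal/mol for the 3-furyl member and by +0.2 kcal/mol for the 4-pyridyl member between B3LYP/def2-SVP and B3LYP-D3(BJ)/def2-SVP; the gap between the two, counted as the 4-pyridyl member's barrier less the 3-furyl member's, changes from +1.2 kcal/mol to +0.1 kcal/mol, by 1.1 kcal/mol.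

Taking the counted pairs of the class together, 315 pairs of 253 reactions, barriers move by 0.4 kcal/mol in the median, gaps by 0.3 kcal/mol, each taken without its sign; in eight of ten pairs the gap moves by 0.8 kcal/mol at most; counted over the 159 pairs whose gap is called at B3LYP/def2-SVP: the same order at B3LYP-D3(BJ)/def2-SVP in 128, the other order in 1, too close to call in 30; the count holds this pair too.

For a further pair of this class, the gap at B3LYP/def2-SVP carries over to B3LYP-D3(BJ)/def2-SVP as it is, within 0.8 kcal/mol in eight cases of ten; a single barrier moves further, though by less than twice as much: 0.4 kcal/mol in the median against 0.3 kcal/mol; what is counted is how the change of level carries through a pair, not the error of either level.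

This pair's own move of the gap, 1.1 kcal/mol, lies beyond the 0.8 kcal/mol of eight in ten; the 3-furyl member has the lower barrier at B3LYP/def2-SVP; at B3LYP-D3(BJ)/def2-SVP the two are too close to call.

How often such an estimate holds was counted on some computed cases of the class; for further cases it may hold less often.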